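`C[N:2]([SiH3:8])[C:6](OC1CCC1)=[O:9]`

As drawn, N2 carries three groups: a methyl group, the silyl group through Si8, and the carbonyl carbon C6. Si8 holds three hydrogens besides N2. C6 carries O9 as its carbonyl oxygen and also a second oxygen, and that second oxygen leads on to a cyclobutyl ring.

The reaction as drawn: `C[N:2]([SiH3:8])[C:6](OC1CCC1)=[O:9]>>C/[N:2]=[C:6](\OC1CCC1)[O:9][SiH3:8]`.

The step drawn here, read from left to right, is a 1,3-shift of a silyl group from nitrogen to oxygen.

Reading the two sides against each other: Si8-O9 forms and Si8-N2 breaks. N2-C6 rises to a double bond and C6-O9 drops to a single bond. The methyl group and the cyclobutyl ring keep their bonds on both sides.

The forecaster pictured Si8 bridging N2 and O9 in one concerted event. It expected a single transition state and no intermediate. The forecaster reasoned that silicon would readily accept a fifth contact. It reasoned that the lone pair of O9 would lead the attack, so Si8-O9 should change before Si8-N2. The forecaster expected a roughly thermoneutral reaction, so the transition state should sit near the middle of the path. It thought that the bridged ring and the partial loss of amide-type conjugation would set the barrier.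

Now the path itself. For the energies, the level is B3LYP-D3(BJ)/def2-SVP in the gas phase and the energies are given in electronic energy, unless something else is named; a barrier is counted from the minimum at the reactant end of the path. For the bonds, the charges are IAO charges and the bond orders are of Wiberg's kind, in the IAO basis.

Watch Si8 and its distances to O9 and N2: 25% into the stretch of the path in which the bonds change, the electronic energy at B3LYP-D3(BJ)/def2-SVP in the gas phase stands at 9.6 kcal/mol above the minimum at the reactant end of the path; Si8-O9 is 2.19 Å long (bond order 0.19), Si8-N2 is 1.86 Å long (0.71).

Where does the transition state lie? The transition state lies at 52% of the stretch of the path in which the bonds change. The blind forecast that the transition state would be central holds: judged by how far the bond changes have come, the transition state is central. Back to Si8 and its distances to O9 and N2: 52% into the stretch of the path in which the bonds change, the electronic energy at B3LYP-D3(BJ)/def2-SVP in the gas phase stands at 19.4 kcal/mol above the minimum at the reactant end of the path; Si8-O9 is 1.93 Å long (bond order 0.45), Si8-N2 is 2.02 Å long (0.45). At 52% of that stretch the path is not yet at its end: the energy there lies 6.6 kcal/mol above the minimum at the product end of the path. The calculation finds a 12.8 kcal/mol reaction energy in electronic energy between the minima at the two ends of the path at B3LYP-D3(BJ)/def2-SVP in the gas phase. At this level the reaction is more uphill than the roughly thermoneutral one that the forecaster expected.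

How high is the saddle point? The calculation gives a barrier in electronic energy above the minimum at the reactant end of the path at B3LYP-D3(BJ)/def2-SVP in the gas phase that comes to 19.4 kcal/mol. Beside it stands a barrier in electronic energy above the minimum at the reactant end of the path at ωB97M-V/def2-TZVP//B3LYP-D3(BJ)/def2-SVP in the gas phase that comes to 17.0 kcal/mol. The blind forecast of 27.0 kcal/mol for the barrier in electronic energy above the minimum at the reactant end of the path at B3LYP-D3(BJ)/def2-SVP in the gas phase lies 7.6 kcal/mol over the calculated value.

Do Si8-O9 and Si8-N2 change together or one after the other? Si8-O9 is half changed at 45% of the stretch of the path in which the bonds change, and Si8-N2 is half changed at 53% of that stretch. On the sequence, the blind forecast that Si8-O9 would change before Si8-N2 along the path has the numbers leaning its way: they put Si8-O9 ahead, though not by enough on every measure for a firm call. The forecast that the path would run in one stage holds: the path has a single stage.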